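`C[N:6](N)[CH2:4][C:8](C)(C)[NH:7]C`

Start with what is drawn. C8 carries two methyl groups and the methylamino nitrogen N7. Its neighbour C4 is a methylene that carries N6, and N6 bears a methyl group and an amino group. The reaction is `C[N:6](N)[CH2:4][C:8](C)(C)[NH:7]C>>C[N:6](N)[C:8](C)(C)[CH2:4][NH:7]C`. The two nitrogens trade carbons: C8-N7 and C4-N6 break; C8-N6 and C4-N7 form. The reacting atoms make a ring of four atoms at the transition state.

The forecaster reasoned that four sigma bonds changing at one transition state would be unfavourable for the orbitals. It expected no pi system and no charge to lower the cost. The barrier should stand above that of an ordinary substitution or elimination. The forecaster argued that loosening C8-N7 would build tertiary positive character at C8 and would be the cheap part. N6 was expected to bridge toward C8 as N7 departed. Losing N6 from the primary carbon C4 should be the hard part. C4-N6 should give way only once N7 had begun to bind to C4. The forecaster concluded that the path would run in two phases: N7 leaving C8 with N6 bridging, then N7 closing onto C4 as N6 released it. It judged that the highest point would lie roughly midway, since the two isomers should be of nearly equal stability.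

Now the calculation. What follows is electronic energy at B3LYP-D3(BJ)/def2-SVP in the gas phase wherever nothing else is named, with each barrier counted from the minimum at the reactant end of the path. Bond orders are Wiberg bond orders in the IAO basis.

C4 is the atom to watch. At 24% of the stretch of the path in which the bonds change the electronic energy at B3LYP-D3(BJ)/def2-SVP in the gas phase is 78.9 kcal/mol above the minimum at the reactant end of the path, with C8-N6 at 2.63 Å (bond order 0.01), C4-N7 at 1.88 Å (0.34), C8-N7 at 1.52 Å (0.88), C4-N6 at 2.11 Å (0.51).

Do the bonds change together or one after the other? Along the path C4-N7 changes before C8-N7, and along the path C8-N6 lags behind C4-N6. The forecast that the bonds at C8 would change before those at C4 therefore does not hold. The blind forecast that the path would run in two stages does not hold: along the path the bonds change in one stage.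

Now the two bonds at C4. The forecast that C4-N7 would change before C4-N6 along the path has the numbers leaning against it: the bond orders above put the breaking of C4-N6 ahead, though the lead is not wide enough on every measure for a firm call.

Where does the transition state lie? The transition state comes at 49% of the stretch of the path in which the bonds change. The blind forecast that the transition state would be central holds: judged by how far the bond changes have come at the transition state, 53% on average (under 40% early, over 60% late), the transition state is central; the per cent of the stretch says where it lies on the way, which is another measure.

How high is that point? The calculation gives a barrier of 94.3 kcal/mol in electronic energy above the minimum at the reactant end of the path at ωB97M-V/def2-TZVP//B3LYP-D3(BJ)/def2-SVP in the gas phase. The path itself has a barrier of 94.7 kcal/mol in electronic energy above the minimum at the reactant end of the path at B3LYP-D3(BJ)/def2-SVP in the gas phase. The blind forecast of 62.0 kcal/mol for the barrier in electronic energy above the minimum at the reactant end of the path at B3LYP-D3(BJ)/def2-SVP in the gas phase was 32.7 kcal/mol too low.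

Past the transition state, the atom to watch is C8. At 97% of the stretch of the path in which the bonds change the electronic energy at B3LYP-D3(BJ)/def2-SVP in the gas phase is 45.2 kcal/mol above the minimum at the reactant end of the path, with C8-N6 at 1.89 Å (bond order 0.77), C4-N7 at 1.44 Å (0.99), C8-N7 at 2.35 Å (0.04), C4-N6 at 2.49 Å (0.01). The point at 97% of that stretch is not the path's end: its energy stands 44.8 kcal/mol above the minimum at the product end of the path. Overall the step shows a reaction energy of 0.4 kcal/mol in electronic energy between the minima at the two ends of the path at B3LYP-D3(BJ)/def2-SVP in the gas phase.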